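In `C[C@H:5]([C:1]#N)[C:8](=O)[NH2:2]>>C[CH:5]=[C:8]=O.N#[C:1][NH2:2]`, the bond to be made is N2-C1 and the bonds to be broken are C5-C1 and C8-N2. The steps of one class all share one pattern of changing bonds between the same elements; in this step a carbon-nitrogen bond forms, a carbon-carbon bond breaks, a carbon-nitrogen bond breaks and a carbon-carbon single bond becomes a double bond; the members are steps that start from one molecule, taken from two public data sets and computed anew. Of a structure only the changing bonds, and which of them have an atom in common, decide on membership; 10 non-hydrogen atoms is the largest member's size. The reactant is an open-chain primary amide with a cyano group on the carbon next to its carbonyl carbon. That carbon, C5, is a stereocentre: it carries a methyl group, a hydrogen, the cyano carbon C1 and the carbonyl carbon C8. C8 bears the carbonyl oxygen and the amino nitrogen N2, which holds two hydrogens. C1 is triply bonded to its own nitrogen and has C5 as its other neighbour. N2 and C1 stand apart as drawn, with C8 and C5 between them along the chain. At the saddle point the reacting atoms C1, N2, C8 and C5 form a ring of four atoms. One molecule gives two in this single step. C5-C8 rises to a double bond, and the first product is methylketene, in which C8 now bears double bonds to C5 and to oxygen, and C5 is a stereocentre no longer. The second product is cyanamide, in which the new N2-C1 bond places the amino group on the cyano carbon. Barriers from the minimum at the reactant end of the path, in electronic energy, in the gas phase, on geometries optimised at B3LYP-D3(BJ)/def2-SVP. -0.8 kcal/mol: by so much this step's barrier moves from M06-2X/def2-TZVP, 92.3 kcal/mol, to ωB97M-V/def2-TZVP, 91.5 kcal/mol. That move has a median of +0.1 kcal/mol in its class (419 steps computed alike) and runs from -1.2 kcal/mol to +1.2 kcal/mol in eight of ten: this step lies inside that span. A small median move, +0.1 kcal/mol: the allowance is what to mind; what carries over to a next step computed alike is the barrier at M06-2X/def2-TZVP plus the class's median, with an allowance of 1.3 kcal/mol, as an estimate of the barrier at ωB97M-V/def2-TZVP: it held in eight of ten or more of these steps. If nothing is added, this step's barrier at M06-2X/def2-TZVP is 0.8 kcal/mol off the one at ωB97M-V/def2-TZVP; the sum with the median, 92.4 kcal/mol, is 0.9 kcal/mol off, within the allowance; here the barrier at M06-2X/def2-TZVP taken as it is lies nearer than the sum. This step is one of the 419 steps counted.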